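`ClC(Cl)(Cl)[C:3]([O:1][C@H:6](c1ccoc1)[CH:4]=[CH2:8])=[NH:9]`

I read the groups first. A trichloromethyl group sits on C3. C3 also carries O1 and N9. A furan ring sits on C6, and C6 also carries O1 and C4. C4 is joined to C8 by a double bond, and C8 is a methylene end. N9 bears a hydrogen. The step as drawn is `ClC(Cl)(Cl)[C:3]([O:1][C@H:6](c1ccoc1)[CH:4]=[CH2:8])=[NH:9]>>ClC(Cl)(Cl)[C:3](=[O:1])[NH:9][CH2:8]/[CH:4]=[CH:6]\c1ccoc1`. The step drawn here, read from left to right, is a [3,3]-sigmatropic rearrangement of an allylic imidate to an amide (the Overman type).

Now I name what must change. N9-C8 forms. O1-C6 breaks. C3-O1 rises to a double bond. C6-C4 rises to a double bond. N9-C3 drops to a single bond. C4-C8 drops to a single bond. I count the ring next. The reacting atoms run O1, C3, N9, C8, C4, C6, a ring of six atoms at the transition state, and its shape there is a chair.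

What would a forecaster say from these structures alone? The forecaster reasoned that a concerted shift of this type would pass through a single transition state and no intermediate. The forecaster reasoned that the trichloromethyl group on C3 would pull electron density from the imidate. That pull should help O1-C6 lengthen early. The furan ring on C6 should stabilise positive charge building at that carbon during the stretch. The forecaster concluded that O1-C6 would break ahead of the forming of N9-C8. The forecaster judged the transition state central since the carbon-oxygen bond would already be stretched. The forecaster thought the furan ring would lower the barrier somewhat.

Now I walk the path from the reactant end. Energies are given in electronic energy at B3LYP-D3(BJ)/def2-SVP in the gas phase and a barrier is counted from the minimum at the reactant end of the path, unless something else is named. The bond orders are of Wiberg's kind, in the IAO basis and the charges are IAO charges. I watch N9-C8 and O1-C6. At 3% of the stretch of the path in which the bonds change, the electronic energy at B3LYP-D3(BJ)/def2-SVP in the gas phase is 16.4 kcal/mol above the minimum at the reactant end of the path, with N9-C8 at 2.67 Å (bond order 0.03), O1-C6 at 1.54 Å (0.79).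

How many stages does the path run in? The blind forecast that the path would run in one stage holds: the path runs in one stage.

Where does the transition state lie? The transition state lies at 41% of the stretch of the path in which the bonds change. The blind forecast that the transition state would be central holds: early or late is judged here by the bond orders: on average the two forming and breaking bonds have come 42% of their way at the transition state (early under 40%, late over 60%), which makes it central; the place on the way, in per cent of the stretch, is a second measure. O1-C6 is further along than N9-C8 at the transition state.

How high is the barrier? The calculation gives a 34.1 kcal/mol barrier above the minimum at the reactant end of the path, in electronic energy at ωB97M-V/def2-TZVP//B3LYP-D3(BJ)/def2-SVP in the gas phase. On the path itself I take a 26.3 kcal/mol barrier above the minimum at the reactant end of the path, in electronic energy at B3LYP-D3(BJ)/def2-SVP in the gas phase. The blind forecast of 24.0 kcal/mol for the barrier in electronic energy above the minimum at the reactant end of the path at B3LYP-D3(BJ)/def2-SVP in the gas phase came out 2.3 kcal/mol too low.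

Do the two bonds change together or one after the other? The blind forecast that O1-C6 would change before N9-C8 along the path holds: along the path O1-C6 changes before N9-C8. O1-C6 has made half of its change by 32% of the stretch of the path in which the bonds change, and N9-C8 has made half of its change by 63% of that stretch.

I go back to N9-C8 and O1-C6. At 76% of the stretch of the path in which the bonds change, the electronic energy at B3LYP-D3(BJ)/def2-SVP in the gas phase is 15.2 kcal/mol above the minimum at the reactant end of the path, with N9-C8 at 1.89 Å (bond order 0.67), O1-C6 at 2.35 Å (0.07). The path goes on beyond the point at 76% of that stretch: the energy there is still 37.8 kcal/mol above the minimum at the product end of the path. The calculation reports a reaction energy that comes to -22.6 kcal/mol between the minima at the two ends of the path, in electronic energy at B3LYP-D3(BJ)/def2-SVP in the gas phase.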